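Question: which of the two ways in which `Brc1ccco1` and `N#C/C=C\C#N` can combine, exo or endo, has which barrier, and what sets the two transition states apart?

Start with the structures as drawn. In `Br[c:3]1o[cH:9][cH:5][cH:7]1` a ring of five atoms holds one oxygen and four carbons. C3 and C9 are the two carbons next to the oxygen; C3 bears the bromine, C9 a hydrogen. C7 and C5 lie between them. In `N#C/[CH:2]=[CH:6]\C#N` the carbons C2 and C6 share a double bond, and each bears one cyano group, the two groups standing on the same side of that double bond.

The fork is one of shape alone. The changing bonds are common to the two paths: C3-C2 forms and C9-C6 forms. C3-C7, C5-C9 and C2-C6 each drop to a single bond. C7-C5 rises to a double bond. The reacting atoms make a ring of six at the transition state. The exo path ends at `N#C[C@H:6]1[C@@H:2](C#N)[C@:3]2(Br)[CH:7]=[CH:5][C@H:9]1O2`, the endo path at `N#C[C@@H:6]1[C@@H:9]2[CH:5]=[CH:7][C@@:3](Br)(O2)[C@@H:2]1C#N`; in each product the oxygen bridges C3 and C9.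

From the structures alone, the forecaster reasoned that the endo arrangement would let the two cyano groups interact attractively with the inner carbons of the diene. The forecaster thought that crowding on the endo side would count against this, but that it should weigh lightly with a bridge of one oxygen atom. To the forecaster the bromine should matter hardly at all for the choice, since it would sit in the same place on either path. The forecaster expected that the endo path would have the lower barrier, and it reasoned that the margin would be small.

Now follow each path to its saddle point. The exo geometry has 2.18 Å for C3-C2 and 2.03 Å for C9-C6 at the exo transition state. The endo geometry has 2.13 Å for C3-C2 and 2.07 Å for C9-C6 at the endo transition state. For progress along the bonds, by bond order is meant the Wiberg bond order in the IAO basis, at B3LYP-D3(BJ)/def2-SVP. In that count, at the endo transition state, C9-C6 and C3-C2 are about equally far along, and the two paths are about the same in the share of its change in bond order that C3-C2 has made and the share of its change in bond order that C9-C6 has made, all at the transition state. As to the place on the path, the transition state is central in both paths.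

Next the heights. Throughout, energies are given in electronic energy at ωB97M-V/def2-TZVP//B3LYP-D3(BJ)/def2-SVP in the gas phase, unless something else is named, and a barrier is counted from the separated molecules. On the order of the two barriers, the blind forecast that the endo path would have the lower barrier holds: the barrier in electronic energy above the separated molecules at ωB97M-V/def2-TZVP//B3LYP-D3(BJ)/def2-SVP in the gas phase on the exo path, 18.0 kcal/mol, is higher than that on the endo path, 14.8 kcal/mol. The blind forecast of 1.5 kcal/mol for the gap by which the endo path would lie below the other, both barriers taken in electronic energy above the separated molecules at ωB97M-V/def2-TZVP//B3LYP-D3(BJ)/def2-SVP in the gas phase, came out 1.7 kcal/mol too small, which counts as a hit.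

The calculation's own statement of the difference is that the barrier in electronic energy above the separated molecules at ωB97M-V/def2-TZVP//B3LYP-D3(BJ)/def2-SVP in the gas phase of the endo path lies 3.2 kcal/mol below that of the exo path. On this count the endo path is favoured over the exo path, of the paths computed.

The products differ as well: the reaction energy in electronic energy between the separate, relaxed molecules of the two sides at ωB97M-V/def2-TZVP//B3LYP-D3(BJ)/def2-SVP in the gas phase on the endo path, -16.4 kcal/mol, is lower than that on the exo path, -13.1 kcal/mol. At the level of the geometries, the barrier in electronic energy above the separated molecules at B3LYP-D3(BJ)/def2-SVP in the gas phase on the endo path, 12.9 kcal/mol, is lower than that on the exo path, 16.0 kcal/mol.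

What remains is the geometry side by side. For the bond at the brominated carbon, C3-C2 at the exo transition state, 2.18 Å, is longer than that bond at the endo transition state, 2.13 Å. For the other new bond, C9-C6 at the endo transition state, 2.07 Å, is longer than that bond at the exo transition state, 2.03 Å.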